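`COC[N:1]=[N+:2]=[N-:5].CN(C)[CH:9]=[CH2:6]`

Notes to self on this one. On the azide a methoxymethyl group sits on N1: a methylene carbon bonded to N1 and to an ether oxygen, and that oxygen carries a methyl group. On the alkene a dimethylamino group sits on C9, which also bears one hydrogen, and C6, the other alkene carbon, is a methylene end. The whole step as drawn: `COC[N:1]=[N+:2]=[N-:5].CN(C)[CH:9]=[CH2:6]>>COC[N:1]1[N:2]=[N:5][CH2:6][C@@H:9]1N(C)C`. The step drawn here, read from left to right, is a 1,3-dipolar cycloaddition of an azide to an alkene.

Left side, two separate molecules. The azide is a chain of three nitrogens, N1, N2 and N5, with a formal plus on N2 and a formal minus on N5. The alkene has its double bond between C9 and C6. Right side, one neutral molecule with a five-membered ring of three nitrogens and two carbons, in the order N1, N2, N5, C6, C9. Two bonds are new: N1-C9 forms and N5-C6 forms. No bond breaks as drawn. N1-N2 drops to a single bond, and C9-C6 drops to a single bond. The formal charges on N2 and N5 are gone. In the product C9 is a stereocentre, bonded to N1, C6, the dimethylamino nitrogen and a hydrogen, and it is drawn with one configuration.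

The energies are electronic, in the gas phase; one set of geometries, optimised at B3LYP-D3(BJ)/def2-SVP, serves both levels; each reaction energy is taken between the separate, relaxed molecules of the two sides. At B3LYP/def2-SVP this step's reaction energy is -18.8 kcal/mol; at B3LYP-D3(BJ)/def2-SVP it is -27.5 kcal/mol; the shift is -8.7 kcal/mol. Among the 636 steps counted for this class, the shift has a median of -7.5 kcal/mol, eight of ten from -9.2 kcal/mol to -6.0 kcal/mol; among those counted, this step lies inside that span. On a further step of the class, its reaction energy at B3LYP/def2-SVP less 7.5 kcal/mol stands for the one at B3LYP-D3(BJ)/def2-SVP, with a margin of 1.7 kcal/mol, that span's farthest reach from its median; it is the shift's spread that the margin measures: how near either level comes to the true value is another matter. For this step the rule yields -18.8 kcal/mol less 7.5 kcal/mol, that is -26.3 kcal/mol, against -27.5 kcal/mol at B3LYP-D3(BJ)/def2-SVP, a gap of 1.2 kcal/mol, inside the margin.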